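The structures of `N#Cc1ccc(/[CH:2]=[CH:7]/[CH2:8][B:1]2OCCO2)cc1>>N#Cc1ccc([C@@H:2]([CH:7]=[CH2:8])[B:1]2OCCO2)cc1` place a boron atom, B1, on the methylene carbon C8 at one end of a three-carbon chain and a para-cyanophenyl ring on C2 at the other end, with C7 between them. In the reactant C2 and C7 share the double bond, drawn trans, which is joined directly to the benzene ring, and C8 is a saturated carbon bearing two hydrogens. The boron atom is part of a five-membered ring completed by two oxygen atoms and two methylene carbons, and its three bonds go to those two oxygens and one chain carbon. The cyano group stands para to the chain, and no bond to it changes. In the product the boron sits on C2, which now bears a hydrogen, the aryl ring, the boron and a vinyl group, four different substituents that make it a stereocentre, drawn as a single enantiomer. C7 and C8 make up that vinyl group, with C8 as its terminal methylene, and C2 separates the double bond from the benzene ring. Set side by side, the two structures are isomers: no atom enters or leaves, and the boron has passed from one end of the chain to the other, across C7. B1-C2 forms and B1-C8 breaks. C8-C7 rises to a double bond, and C7-C2 drops to a single bond. One bond to boron is thus traded for another while the double bond shifts by one position along the chain, and the oxygen ring and the aryl ring stay as drawn. How high is the saddle point that joins these two minima?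

Each number in a solvent rests on single points at the gas-phase geometries, in electronic energy at B3LYP-D3(BJ)/def2-SVP, and is set against the gas phase; the barrier is counted from the minimum at the reactant end of the path; up to 0.5 kcal/mol counts as about the same. The calculation gives a barrier of 41.8 kcal/mol in the gas phase for this step. The conductor-like model lowers the barrier by 0.2 kcal/mol in acetonitrile and lowers it by 0.2 kcal/mol in toluene: both count as about the same as in the gas phase. SMD raises the barrier by 0.2 kcal/mol in acetonitrile and raises it by 0.4 kcal/mol in toluene: both count as about the same as in the gas phase. The two continuum models part most for toluene: SMD gives a barrier 0.6 kcal/mol higher than the conductor-like model. The charges are IAO charges. The labelled atoms are the boron B1 of the oxygen ring, the aryl-bearing carbon C2, the chain carbon C7 next to it and the methylene carbon C8, and at them B1-C2 forms, B1-C8 breaks, C8-C7 rises to a double bond and C7-C2 drops to a single bond. At the transition state the labelled atoms bear about as much charge, signs aside, as at the reactant end of the path. In every 100 steps computed alike whose labelled atoms bear about as much charge, signs aside, at the transition state, acetonitrile in the conductor-like model lowers the barrier in 46, raises it in 18 and leaves it about the same in 36: this step belongs to the 36 with about the same barrier; in SMD acetonitrile leaves this step's barrier about the same.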